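`C=[C:4]1[C-:3](N)[C@@H:6](C)[N@H+:1]1C`

One bond has to be broken and none has to be made: N1-C6 breaks, and with it a ring opens. The reactant `C=[C:4]1[C-:3](N)[C@@H:6](C)[N@H+:1]1C` is a ring of four atoms, N1, C4, C3 and C6. N1 carries a methyl group, a hydrogen and a formal positive charge. C3 carries an amino group and a formal negative charge. C4 bears a methylene group outside the ring, and C6 bears a methyl group. In the product `C=[C:4](/[C:3](N)=[CH:6]/C)[NH:1]C` the ring is gone. N1 remains attached to C4 as a neutral methylamino group, and C6 is drawn with a double bond to C3, so C3-C6 rises to a double bond. The formal charges on N1 and C3 have disappeared from the drawing. The four reacting atoms are the ring atoms themselves, and they also make up the ring of the transition state.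

Three questions are open. How high is the barrier to the opening? Where on the path does the transition state lie? How long is N1-C6 there, and how long is it near the product end?

Two conventions are needed to follow the path. For the bonds, bond orders are Wiberg bond orders in the IAO basis. For the energies, what follows is electronic energy at B3LYP-D3(BJ)/def2-SVP in the gas phase wherever nothing else is named, with each barrier counted from the minimum at the reactant end of the path.

The path is followed from the reactant end, with attention on the distance between N1 and C6 and on the bond order that belongs to it. As for its overall form, the path has a single stage. As for the position of the saddle point, the transition state comes at 25% of the stretch of the path in which the bonds change. Measured on the bonds themselves, judged by how far the bond changes have come, the transition state is early. The ring atoms at that place are described as follows: 25% into the stretch of the path in which the bonds change, the electronic energy at B3LYP-D3(BJ)/def2-SVP in the gas phase stands at 6.0 kcal/mol above the minimum at the reactant end of the path; N1-C6 is 1.80 Å long (bond order 0.63). The calculation gives for the opening a 6.0 kcal/mol barrier in electronic energy above the minimum at the reactant end of the path at B3LYP-D3(BJ)/def2-SVP in the gas phase. On the same geometries, the second method gives an 8.3 kcal/mol barrier in electronic energy above the minimum at the reactant end of the path at ωB97M-V/def2-TZVP//B3LYP-D3(BJ)/def2-SVP in the gas phase.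

Beyond the saddle point the thing to watch remains the separation of N1 from C6. How far along the path has the breaking bond come through its change? The calculation shows that N1-C6 reaches half of its change at 40% of the stretch of the path in which the bonds change.

What remains is the product end of the stretch, where the methylamino nitrogen and the carbon bearing the methyl group are no longer drawn as bonded. What do the energy and the bond order amount to there? In the calculation, 95% into the stretch of the path in which the bonds change, the electronic energy at B3LYP-D3(BJ)/def2-SVP in the gas phase stands at -21.6 kcal/mol above the minimum at the reactant end of the path; N1-C6 is 2.36 Å long (bond order 0.06).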